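The question is which bonds change in `c1coc(-c2cc[n:3][c:5]([N:4]=[N+:7]=[N-:9])c2)c1>>c1coc(-c2cc[n:3]3[n:9][n:7][n:4][c:5]3c2)c1`, and how high the barrier of this step is. N3-N9 is the one bond to be made, and no bond has to be broken. C5-N4 gains double-bond character.

The reactant is a six-membered ring of five carbons and one nitrogen, with two substituents. N3 is the ring nitrogen, and C5 is the ring carbon beside it. C5 bears the azide group, a chain of three nitrogens, N4, N7 and N9, with N4 attached to C5 and N9 at the free end. As drawn, N7 carries a formal positive charge and N9 a formal negative one, while N3 carries no formal charge and is bonded to its two ring neighbours alone. The second substituent is a furan ring, attached through the carbon next to its oxygen to the ring carbon across from N3. No bond of the furan ring changes, and its link to the six-membered ring stays as drawn.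

Now count along the atoms: N3 is bonded to C5, C5 to N4, N4 to N7, and N7 to N9. N3 and N9 are the two ends of a chain of five atoms, so joining them closes a ring. The product is drawn with a five-membered ring of four nitrogens and one carbon, fused to the six-membered ring. Going round the new ring, the atoms are N3, N9, N7, N4 and C5, and the two rings share N3 and C5. N3 then has three bonds, to C5, to N9 and to the ring carbon on its other side. The product as drawn carries no formal charges. Reactant and product are isomers: one molecule closes on itself, and no atom enters or leaves. What remains is the height of the barrier to this closure.

Each number in a solvent rests on single points at the gas-phase geometries, in electronic energy at B3LYP-D3(BJ)/def2-SVP, and is set against the gas phase; the barrier is counted from the minimum at the reactant end of the path; up to 0.5 kcal/mol counts as about the same. For this ring closure the calculation gives a barrier of 20.5 kcal/mol in the gas phase. For acetonitrile, the conductor-like model lowers the barrier by 1.3 kcal/mol; SMD lowers it by 2.1 kcal/mol. For toluene, the conductor-like model lowers the barrier by 0.7 kcal/mol; SMD lowers it by 1.4 kcal/mol. Of the two solvents in the conductor-like model, acetonitrile gives the lower barrier, by 0.6 kcal/mol. The charges are IAO charges. The labelled atoms are the ring nitrogen N3, the ring carbon C5 and the azide nitrogens N4, N7 and N9, and the bonds that change at them are N3-N9, C5-N4 and N7-N9. At the transition state the labelled atoms bear 0.35 e less charge, signs aside, than at the reactant end of the path. In every 100 steps computed alike whose labelled atoms bear over 0.10 e less charge, signs aside, at the transition state, acetonitrile in the conductor-like model lowers the barrier in 31, raises it in 34 and leaves it about the same in 35: this step belongs to the 31 with the lower barrier; in SMD acetonitrile lowers this step's barrier.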